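A: A chlorinated, methylated benzene ring, a piperazine, a fluorinated benzene ring and a piperidine make up this molecule: `c1c(F)ccc(c1)CN1C[C@@H](C)N(CCCN(c2ccc(c(Cl)c2)C)[C:7](=O)[C@@H:5]2[CH2:1][N:2]([C:9]([CH3:6])=O)[CH2:8][CH2:3][CH2:4]2)CC1`. The amide nitrogen on C7 bears the first benzene ring directly and reaches the piperazine through a methylene chain. On that benzene ring, chlorine sits beside methyl, and methyl lies opposite the amide nitrogen.

B: And the rest of the piperazine?

A: A methyl group sits on the ring carbon beside the nitrogen that takes the chain. The other piperazine nitrogen carries the fluorinated ring through a benzyl link, with fluorine opposite that link.

B: Where does C7 lead?

A: Its carbonyl carbon is bonded to C5 of the piperidine.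

B: What moves here?

A: The atoms C8, C3, C4, C5, C1 and N2, bonded in that order and back to C8. The step is a piperidine ring moving out of its chair.

B: Which of those atoms carry groups?

A: C5 holds C7, and N2 holds an acetyl group through C9, with C6 as its methyl. C1 is a methylene between those substituted atoms, and C8, C3 and C4 form the other arc.

B: The drawing leaves plenty open. How does C7 stand on C5 at the start? Must that chair be the lower of the ring's chairs? What shape does the ring reach? How deep is the pucker along the way? Does N2 change its geometry? Does the acetyl group turn about C9-N2?

A: The neural network potential OrbMol v2 gave both energies and geometries. Take the start first. C7 on C5 is axial in the starting chair. A chair with an axial group need not be the lower of the ring's two chairs.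

B: And the shapes?

A: From the chair the ring goes over to a boat-like form. In the chair the total pucker of the ring is 0.55 Å, at the saddle point 0.56 Å, in the boat-like form 0.75 Å. At the transition state the total of the bond angles around N2 comes to 358°; it is about 355° in the chair and about 355° in the boat-like form. The twist about C9-N2 (zero when flat) is about 15° in the transition state.

B: What stands behind those geometries?

A: The potential aims to copy ωB97M-V with def2-TZVPD.

B: And the energies?

A: The zero is the starting form, with gas-phase electronic energy, if nothing else is said. The climb takes an 8.4 kcal/mol barrier in electronic energy. The path started from a single initial conformer. The same climb carries a barrier of 8.0 kcal/mol in free energy at 298 K, Grimme's treatment of low modes.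

B: Where does the step finish?

A: The end lies 3.3 kcal/mol above the start in electronic energy. In free energy at 298 K the end lies at 3.2 kcal/mol against the start. From there the ring faces a barrier of 5.1 kcal/mol in electronic energy for the way back.

B: Does the ring reach its other chair here?

A: The step stops short of the other chair, which was left out.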